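Student: What barrier does this step have, `CO[C@@H]1[C@@H]([N+](=O)[O-])[C@:5]2(C)[N:3]=[N:2][C@H:9]1[N:1]=[N:4]2>>CO[C@@H]1[C@@H]([N+](=O)[O-])[C:5](C)=[N:3][N:2]=[CH:9]1.[N:1]#[N:4]`, and how much should I allow for on the next step of its kind?

Tutor: Start with the bonds that have to break, C5-N4 and N1-C9; no atoms that were apart become bonded. The step drawn here, read from left to right, is a retro-Diels-Alder loss of dinitrogen from the bicyclic adduct of an azine and an alkene. The reactant has two bridgehead carbons, C5 and C9, linked by three bridges of two atoms each. Two bridges are nitrogen pairs, each with a double bond: N3 on C5 is double-bonded to N2 on C9, and N4 on C5 is double-bonded to N1 on C9. The third bridge is made of two carbons: the one on C5 bears a nitro group, and the one on C9 bears a methoxy group. C5 also carries a methyl group, and C9 carries a hydrogen. The products are dinitrogen and a six-membered ring. N1 and N4 leave as the dinitrogen, with N4-N1 now a triple bond. In the new ring, C5-N3 rises to a double bond, C9-N2 rises to a double bond, and N2-N3 drops to a single bond.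

Counted from the reactant at its lowest located minimum: electronic energies, gas phase, geometries from B3LYP-D3(BJ)/def2-SVP throughout. 8.9 kcal/mol at B3LYP-D3(BJ)/def2-SVP, 12.2 kcal/mol at ωB97M-V/def2-TZVP: this step's barrier moves by +3.3 kcal/mol between the two. Among the 376 steps of its class computed alike the median move is +3.3 kcal/mol; between +2.8 kcal/mol and +3.8 kcal/mol lie eight of ten: this step lies inside that span. In eight of ten or more of these steps the class's median, added to the barrier at B3LYP-D3(BJ)/def2-SVP, gave the barrier at ωB97M-V/def2-TZVP to within 0.5 kcal/mol: on a next step of the class computed alike allow for that much. For this step the sum of 8.9 kcal/mol and the median is 12.2 kcal/mol; the barrier at ωB97M-V/def2-TZVP is 12.2 kcal/mol, 0.0 kcal/mol away, within the allowance; without the median the distance is 3.3 kcal/mol. This step does not belong to the 376 steps counted.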